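`O=c1o[cH:2][cH:6][cH:8][c:3]1Cl.CC(C)(C)[C:9]#[CH:5]>>CC(C)(C)[C:9]1=[CH:5][C@@:3]2(Cl)C(=O)O[C@@H:2]1[CH:6]=[CH:8]2`

`O=c1o[cH:2][cH:6][cH:8][c:3]1Cl.c1ccc([C:9]#[CH:5])nc1>>O=C1O[C@H:2]2[CH:6]=[CH:8][C@:3]1(Cl)[CH:5]=[C:9]2c1ccccn1`

Read from left to right, both reactions drawn here are of one class: each is a Diels-Alder reaction of a 2-pyrone with an alkyne.

The tert-butyl member and the 2-pyridyl member differ in one group, the substituent on C9: the tert-butyl member has a tert-butyl group there, and the 2-pyridyl member has a 2-pyridyl group, attached through the ring carbon next to the ring nitrogen. The other partner is common to both reactions: a six-membered ring of five carbons and one oxygen, with a carbonyl carbon between that oxygen and C3. C3 bears the chlorine, C2 is bonded to the ring oxygen, and the chain C2, C6, C8, C3 is the diene. In the alkyne, C9 is the inner carbon and C5 the terminal one, bonded to hydrogen. In both reactions two new bonds form, C3-C5 and C2-C9, and no bond breaks. Within the ring, C8-C6 rises to a double bond, C3-C8 drops to a single bond, and C6-C2 drops to a single bond. C5-C9, a triple bond in the alkyne, is a double bond in the product. The changed group stands directly on a reacting atom: C9 gains a bond to C2. Each product is a bridged bicycle in which the bridgehead atoms C2 and C3 are linked by three two-atom bridges: the carbonyl carbon with the oxygen, C8-C6, and C5-C9.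

Which barrier is the lower is said only for gaps over 1.0 kcal/mol; both members' barriers are counted from the separated molecules; all barriers here are electronic energies from one level, B3LYP-D3(BJ)/def2-SVP; one set of geometries, from the gas phase, serves both media.

The barriers in the gas phase are 18.2 kcal/mol for the tert-butyl member and 14.0 kcal/mol for the 2-pyridyl member; the 2-pyridyl member's is the lower by 4.2 kcal/mol.

For the tert-butyl member the barrier in a conductor-like polarizable continuum model of toluene is 18.9 kcal/mol, for the 2-pyridyl member it is 15.9 kcal/mol, a gap of 3.0 kcal/mol with the 2-pyridyl member as the lower.

Between the gas phase and the conductor-like model of toluene the two barriers move by +0.7 kcal/mol (the tert-butyl member) and +1.9 kcal/mol (the 2-pyridyl member); the 2-pyridyl member's barrier less the tert-butyl member's makes a gap of -4.2 kcal/mol before the change and of -3.0 kcal/mol after, a move of 1.2 kcal/mol.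

Across 533 counted pairs of 315 reactions in this class, by size, the median move is 0.7 kcal/mol for a barrier and 0.2 kcal/mol for a gap, and eight gaps of ten move by 0.5 kcal/mol or less; the order that is called in the gas phase, in 344 pairs, stands in the conductor-like model of toluene in 320, is turned round in none and is too close to call in 24; this pair is one of those counted.

If a further pair of this class is in question, take the gap in the gas phase as the estimate of the gap in the conductor-like model of toluene, usually to within 0.5 kcal/mol; against a gap's 0.2 kcal/mol, a barrier's own median move is 0.7 kcal/mol: twice as much or more; these numbers leave aside how near the continuum model comes to the truth.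

For this pair the gap's move is 1.2 kcal/mol: beyond the 0.5 kcal/mol of eight in ten; the 2-pyridyl member has the lower barrier in the gas phase and in the conductor-like model of toluene alike: the order holds.

How often such an estimate holds was counted on some computed cases of the class; for further cases it may hold less often.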